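Student: When someone quotes the barrier for this cycloaddition, which number do they mean?

Tutor: Look at the two molecules before any number. In `CO[c:9]1o[cH:2][cH:3][cH:1]1` a five-membered ring holds one oxygen. C9 carries a methoxy group and is joined to that ring oxygen, while C2 on the other side of the oxygen carries only hydrogen. In `C[C:5](C=O)=[CH2:7]` C5 bears a methyl group and the aldehyde group, and C7 is a plain methylene end. In the product `CO[C@:9]12O[C@H:2]([CH:3]=[CH:1]1)[CH2:7][C@@:5]2(C)C=O` C9-C5 forms and C2-C7 forms. C9-C1, C3-C2 and C5-C7 each drop to a single bond, and C1-C3 rises to a double bond. The reacting atoms make a ring of six at the saddle point, and the path treated is the exo one with the enal s-cis.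

A forecaster who saw only the structures reasoned that the methoxy group should make C2 the best nucleophilic site. It reasoned that the aldehyde should make C7 the best electrophilic site, and that this pairing should help the reaction. The forecaster thought that C9 and C5 would be hard to bring close, since both are fully substituted. The forecaster argued that the ring would also give up its special stabilisation on the way, so the climb was expected to stay fairly demanding. For the reaction energy, the forecaster reasoned that two new sigma bonds should be offset by that same forfeited stabilisation and by the bridged bicycle.

Now the convention: energies are given in electronic energy at ωB97M-V/def2-TZVP//B3LYP-D3(BJ)/def2-SVP in the gas phase, unless something else is named, and a barrier is counted from the separated molecules. The saddle point then has a barrier in electronic energy above the separated molecules at ωB97M-V/def2-TZVP//B3LYP-D3(BJ)/def2-SVP in the gas phase that comes to 17.4 kcal/mol. The blind forecast of 21.0 kcal/mol for the barrier in electronic energy above the separated molecules at ωB97M-V/def2-TZVP//B3LYP-D3(BJ)/def2-SVP in the gas phase came out 3.6 kcal/mol too high. Across the whole step the calculation finds a reaction energy in electronic energy between the separate, relaxed molecules of the two sides at ωB97M-V/def2-TZVP//B3LYP-D3(BJ)/def2-SVP in the gas phase that comes to -14.7 kcal/mol. On that energy, the blind forecast of -13.0 kcal/mol for the reaction energy in electronic energy between the separate, relaxed molecules of the two sides at ωB97M-V/def2-TZVP//B3LYP-D3(BJ)/def2-SVP in the gas phase came out 1.7 kcal/mol too high, which counts as a hit.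

The starting point of the count can be moved. The two partners form a complex, and from it one obtains a barrier in electronic energy above the complex of the two partners at ωB97M-V/def2-TZVP//B3LYP-D3(BJ)/def2-SVP in the gas phase that comes to 19.3 kcal/mol. At the level of the geometry itself, counted from the complex of the two partners the barrier in electronic energy at B3LYP-D3(BJ)/def2-SVP in the gas phase is 4.6 kcal/mol higher than counted from the separated molecules. The depth of the complex is no sharp number here: in a double-zeta basis close partners borrow each other's basis functions, and that lowers both the complex and the transition state by a few kcal/mol against the separated molecules.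

Next, keep the geometries and change the level: the barrier in electronic energy above the separated molecules in the gas phase, always with the saddle point and the minima on both sides as optimised at B3LYP-D3(BJ)/def2-SVP, comes to 9.9 kcal/mol at B3LYP-D3(BJ)/def2-SVP, 13.0 kcal/mol at M06-2X/6-31G(d), 7.7 kcal/mol at PBE0-D3(BJ)/def2-SVP, 11.3 kcal/mol at PBE0-D3(BJ)/def2-TZVP and 17.4 kcal/mol at ωB97M-V/def2-TZVP. The medium comes at the end, and as one example going from the gas phase to the SMD (solvation model based on density) continuum model of acetonitrile at B3LYP-D3(BJ)/def2-SVP, in electronic energy, moves the barrier, counted from the separated molecules, by 0.1 kcal/mol, which counts as about the same.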